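`CC(=O)[CH:6]=[N+:2]=[N-:7].FC(F)[C:3]#[CH:5]>>CC(=O)[C@H:6]1[N:2]=[N:7][C:3](C(F)F)=[CH:5]1`

`CC(=O)[CH:6]=[N+:2]=[N-:7].c1coc([C:3]#[CH:5])n1>>CC(=O)[C@@H:6]1[N:2]=[N:7][C:3](c2ncco2)=[CH:5]1`

As drawn, from left to right, either reaction is a 1,3-dipolar cycloaddition of a diazo compound to an alkyne.

The single change between the two structures is the group on C3, an atom of the alkyne that takes up a new bond in the cycloaddition. The difluoromethyl member carries a difluoromethyl group on C3; the oxazol-2-yl member carries a five-membered oxazole ring there, attached through the ring carbon that stands between its oxygen and its nitrogen. The diazo compound is the same in both members: C6 bears one hydrogen and an acetyl group and is joined to N2, the central nitrogen, which is joined to the terminal nitrogen N7. Each alkyne is terminal: C5 is its end carbon and bears a hydrogen, and C3 is its inner carbon. In both reactions two bonds form, C6-C5 and N7-C3, and no bond breaks as drawn. C6-N2 drops to a single bond, and C5-C3 goes from a triple to a double bond. Each product is a five-membered ring of C6, N2, N7, C3 and C5, with double bonds between N2 and N7 and between C3 and C5. In that ring, C6 keeps its hydrogen and acetyl group.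

The level B3LYP-D3(BJ)/def2-SVP and the gas phase apply to every barrier here; gaps of 1.0 kcal/mol or less are left uncalled; the zero of both barriers is the separated molecules; each structure is optimised at B3LYP-D3(BJ)/def2-SVP, and the harmonic frequencies are computed on it at the same level; a free energy here means 298.15 K and an ideal gas at 1 atm for every molecule; from two separated molecules a barrier in free energy also counts the free motion that is lost when the two move as one at the saddle point, which the electronic energy leaves out.

In electronic energy one finds a barrier of 11.8 kcal/mol for the difluoromethyl member and of 13.2 kcal/mol for the oxazol-2-yl member: the two lie 1.4 kcal/mol apart, and the difluoromethyl member has the lower barrier.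

In free energy the barrier is 24.8 kcal/mol for the difluoromethyl member and 24.8 kcal/mol for the oxazol-2-yl member: the two are the same to the tenth, too close to call.

Going from electronic energy to free energy, the barrier of the difluoromethyl member moves by +13.0 kcal/mol, that of the oxazol-2-yl member by +11.6 kcal/mol; taken as the oxazol-2-yl member's barrier less the difluoromethyl member's, the gap is +1.4 kcal/mol in electronic energy and 0.0 kcal/mol in free energy, a move of 1.4 kcal/mol.

Over 327 counted pairs, made of 313 reactions of this class, the sizes of the moves have these medians: 12.8 kcal/mol for a barrier, 0.6 kcal/mol for a gap; for eight of ten gaps the move is 1.1 kcal/mol or less; where the gap is called in electronic energy, in 226 pairs, the order holds in free energy in 196, turns in none and is too close to call in 30; the count takes in this pair too.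

With a further pair of the class in view, the gap in electronic energy stands for the gap in free energy, give or take 1.1 kcal/mol in eight cases of ten; the barriers themselves move at least twice as far: 12.8 kcal/mol in the median against 0.6 kcal/mol; how true the harmonic treatment is lies outside these numbers.

Here the gap moves by 1.4 kcal/mol, which is beyond the allowance of 1.1 kcal/mol; the order of the two is called in electronic energy and too close to call in free energy.

How often such an estimate holds was counted on some computed cases of the class; for further cases it may hold less often.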